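Which groups sit on and next to the reacting atoms in `C[S@:6](=[O:1])[CH2:9][CH2:2]c1ccncc1>>C[S:6][OH:1].c1cc([CH:2]=[CH2:9])ccn1`?

The step drawn here, read from left to right, is a sulfoxide syn elimination. In the reactant `C[S@:6](=[O:1])[CH2:9][CH2:2]c1ccncc1`, S6 bears a methyl group, O1 and C9, and its configuration is drawn as defined. C9 is a methylene group joined to S6 and C2. C2 is a second methylene group, which bears H2, one further hydrogen and a pyridine ring, attached through the ring carbon para to the nitrogen.

Which bonds break? H2-C2 breaks, which frees H2 from the carbon next to the ring. C9-S6 breaks, which parts the two-carbon chain from sulfur.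

What is new in the products? H2-O1 forms, and in `C[S:6][OH:1]` O1 now bears the former H2 while S6 has two neighbours, the methyl carbon and O1. S6-O1 drops to a single bond, C2-C9 rises to a double bond, and in `[CH2:9]=[CH:2]c1ccncc1` C2 bears the ring and one hydrogen while C9 bears two hydrogens.

Electronic energies in the gas phase, barriers from the reactant at its lowest located minimum; both levels on geometries from B3LYP-D3(BJ)/def2-SVP. Between B3LYP-D3(BJ)/def2-SVP and B3LYP-D3(BJ)/def2-TZVP this step's barrier moves by +6.1 kcal/mol: from 22.6 kcal/mol to 28.7 kcal/mol. Over 65 steps of the class, computed alike, that change has a median of +6.5 kcal/mol; its middle eight tenths run from +5.8 kcal/mol to +7.3 kcal/mol: this step lies inside that span. For a next step computed alike expect the barrier at B3LYP-D3(BJ)/def2-TZVP within 0.8 kcal/mol of its barrier at B3LYP-D3(BJ)/def2-SVP plus the class's median: in the class itself that held for eight of ten or more of the steps. This step's own barriers, 22.6 kcal/mol at B3LYP-D3(BJ)/def2-SVP and 28.7 kcal/mol at B3LYP-D3(BJ)/def2-TZVP, differ by 6.1 kcal/mol; adding the median gives 29.1 kcal/mol and leaves 0.4 kcal/mol: within the allowance. This step is itself among the 65 steps counted.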